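Start with what the drawing shows: `CC[C:3]([CH:9]=[CH2:8])=[CH2:4].C[C:2]([N+](=O)[O-])=[CH2:7]>>CC[C:3]1=[CH:9][CH2:8][C@:2](C)([N+](=O)[O-])[CH2:7][CH2:4]1`. C3 carries an ethyl group and is doubly bonded to the methylene end C4, and its neighbour C9 is doubly bonded to the methylene end C8. On the other molecule, C2 carries a methyl group and a nitro group, and C7 is the methylene end doubly bonded to C2. Partner A is `[CH2:8]=[CH:9][C:3](=[CH2:4])CC`, which bears C3, C4, C8 and C9, and partner B is `[CH2:7]=[C:2](C)[N+](=O)[O-]`, which bears C2 and C7.

As drawn, from left to right, this step is a Diels-Alder reaction.

What has to change? C8-C2 and C4-C7 form, C9-C3 rises to a double bond, and C8-C9, C3-C4 and C2-C7 each drop to a single bond. The product is drawn with a six-membered ring. The nitro and methyl groups stay on C2, and the ethyl group stays on C3.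

Which forming bond should get going first? The forecaster reasoned that the nitro group on C2 would leave C7 the most electron-deficient site. It concluded that C4-C7 should be the bond further along. It also argued that C2 would be reluctant to bond early, since it would carry two groups and become a quaternary centre. C8-C2 should trail on that account, and the forecaster guessed a length for each of the two bonds. The forecaster reasoned that the nitro group should lower the barrier. It reasoned that the methyl group on C2, the lone ethyl group on C3 and the cost of uniting two molecules should keep the barrier up. It guessed a single figure from these arguments.

Now the calculation. How far apart are the two pairs of carbons at the saddle point? The optimised structure has lengths of 2.54 Å for C8-C2 and 2.07 Å for C4-C7 at the transition state. The forecast of 2.50 Å for C8-C2 proved 0.04 Å too short, which counts as a hit. The forecast of 2.15 Å for C4-C7 proved 0.08 Å too long, which counts as a hit.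

A distance by itself says little about how much bond is there. The quantity needed is the bond order: charges are IAO charges and bond orders are Wiberg bond orders in the IAO basis, at B3LYP-D3(BJ)/def2-SVP. In those terms, the bond order of C8-C2 at the transition state, 0.21, is smaller than that of C4-C7, 0.46. As for the share of the change already made, C8-C2 has made 21% of its change in bond order at the transition state, and C4-C7 has made 45% of its change in bond order. The blind forecast that C4-C7 would be further along than C8-C2 at the transition state holds: at the transition state, C4-C7 is further along than C8-C2.

Is there a stop on the way between the two ends? The path has a single stage, and along the path C4-C7 changes before C8-C2. Where on that path does the saddle point lie? This is an early transition state, and the two forming bonds have made 33% of their change in bond order on average at the transition state.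

Which partner gives electrons to the other? In the calculation, partner A has given up 0.17 e of charge at the transition state, and partner B has taken up 0.17 e of charge at the transition state. And the frontier orbitals? The gap from the HOMO of partner A to the LUMO of partner B at B3LYP-D3(BJ)/def2-SVP, 3.9 eV, is smaller than the gap from the HOMO of partner B to the LUMO of partner A at B3LYP-D3(BJ)/def2-SVP, 7.2 eV.

How high, then, is the barrier? Its terms have to be fixed beforehand: unless the sentence names something else, read every energy as free energy (low modes after Grimme, 1 atm) at M06-2X/def2-TZVP on geometries from B3LYP-D3(BJ)/def2-SVP in the gas phase and every barrier as measured from the separated molecules. The calculation gives a barrier of 30.2 kcal/mol in free energy (low modes after Grimme, 1 atm) above the separated molecules at M06-2X/def2-TZVP//B3LYP-D3(BJ)/def2-SVP in the gas phase. The blind forecast of 24.0 kcal/mol for the barrier in free energy (low modes after Grimme, 1 atm) above the separated molecules at M06-2X/def2-TZVP//B3LYP-D3(BJ)/def2-SVP in the gas phase proved 6.2 kcal/mol too low. How much does that figure move with the method? One set of structures, the saddle point and the minima on both sides as optimised at B3LYP-D3(BJ)/def2-SVP, gives a barrier in free energy (low modes after Grimme, 1 atm) above the separated molecules in the gas phase of 23.4 kcal/mol at B3LYP-D3(BJ)/def2-SVP, 27.7 kcal/mol at M06-2X/6-311+G(d,p), 31.1 kcal/mol at ωB97M-V/def2-TZVP, 31.7 kcal/mol at ωB97X-D/def2-TZVP and 30.2 kcal/mol at M06-2X/def2-TZVP.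

What does it cost to bend each partner into shape? The electronic distortion energy of partner A at B3LYP-D3(BJ)/def2-SVP in the gas phase, 16.8 kcal/mol, is larger than that of partner B, 12.1 kcal/mol. And what comes back once the two meet? The 16.8 kcal/mol of electronic energy to distort partner A, the 12.1 kcal/mol of electronic energy to distort partner B and the electronic interaction energy of -20.5 kcal/mol between them add up to the barrier of 8.4 kcal/mol in electronic energy above the separated molecules at B3LYP-D3(BJ)/def2-SVP in the gas phase.

Where does the step end? It ends with a reaction energy that comes to -28.8 kcal/mol in free energy (low modes after Grimme, 1 atm) between the separate, relaxed molecules of the two sides at M06-2X/def2-TZVP//B3LYP-D3(BJ)/def2-SVP in the gas phase.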